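`c1ccc(CC[C:1]#[CH:4])cc1.C[BH:3]C`

Two bonds have to be made, C1-B3 and C4-H3, and one has to be broken, B3-H3, in the reaction `c1ccc(CC[C:1]#[CH:4])cc1.C[BH:3]C>>C[B:3](C)[C:1](CCc1ccccc1)=[CH2:4]`. The step drawn here, read from left to right, is a hydroboration of an alkyne by a free monomeric borane, boron and hydrogen adding to one side over four centres. The left side holds two molecules. The terminal alkyne `[CH:4]#[C:1]CCc1ccccc1` has its triple bond between C1 and C4; C4 carries one hydrogen, and C1 carries a chain of two methylene groups that ends in a phenyl ring. The borane `C[BH:3]C` is dimethylborane: B3 carries two methyl groups and H3. The right side holds one molecule, the alkenylborane `[CH2:4]=[C:1](CCc1ccccc1)[B:3](C)C`. The new bond C1-B3 joins boron to the carbon that bears the chain, and the new bond C4-H3 stands at the terminal carbon. H3 passes from B3 to C4, and C4 is now a methylene end with two hydrogens. C1-C4 is drawn as a double bond on this side. B3 has three carbon neighbours in the product: the two methyl carbons and C1. Electronic energies in the gas phase are used throughout; by reaction energy is meant the difference between the separate, relaxed molecules of the two sides; the geometries come from B3LYP-D3(BJ)/def2-SVP and stay the same at both levels. At B3LYP/def2-SVP this step's reaction energy is -44.1 kcal/mol; at B3LYP-D3(BJ)/def2-SVP it is -51.7 kcal/mol: a shift of -7.6 kcal/mol. In this class, with 104 steps counted, the median shift is -5.3 kcal/mol and eight of ten fall between -8.0 kcal/mol and -4.2 kcal/mol; this step, one of those counted, lies inside that span. With a further step of this class in hand, the class's rule gives its reaction energy at B3LYP-D3(BJ)/def2-SVP as the one at B3LYP/def2-SVP less 5.3 kcal/mol, with a margin of 2.7 kcal/mol, that span's farthest reach from its median; the margin is on the shift between the two levels alone, not on how accurate either level is. For this step the rule yields -44.1 kcal/mol less 5.3 kcal/mol, that is -49.4 kcal/mol; the calculation at B3LYP-D3(BJ)/def2-SVP has -51.7 kcal/mol; 2.3 kcal/mol apart, inside the margin.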